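Start with the groups you can read off the drawing: `C/[CH:3]=[CH:7]/[CH-:2][N+:4]#[C:9]C(F)(F)F>>C[C@H:3]1[CH:7]=[CH:2][N:4]=[C:9]1C(F)(F)F`. The step drawn here, read from left to right, is a 1,5-electrocyclisation of a C-vinyl nitrile ylide. What sits at the two atoms that have to join? At one end of the chain you have C3, which carries a methyl group and one hydrogen and is double-bonded to C7. At the other end you have C9, which carries a trifluoromethyl group and is triple-bonded to N4. Between them, C2 bears one hydrogen and the formal negative charge, and N4 bears the formal positive charge. Which bonds change? C9-C3 forms, and this new bond closes a five-membered ring. C7-C3 drops to a single bond, and C2-C7 rises to a double bond. What is new in the product? C3 now bears four single bonds, to its methyl group, its hydrogen, C7 and C9, and C9 now has a double bond to N4. Both formal charges are gone. Electronic energies in the gas phase, barriers from the reactant at its lowest located minimum; both levels on geometries from B3LYP-D3(BJ)/def2-SVP. Between M06-2X/def2-TZVP and ωB97M-V/def2-TZVP this step's barrier moves by -3.3 kcal/mol: from 15.1 kcal/mol to 11.8 kcal/mol. The moves of 145 steps computed alike in its class have the median -3.0 kcal/mol; between -3.4 kcal/mol and -2.6 kcal/mol fall eight of ten moves: this step lies inside that span. The class's median added to the barrier at M06-2X/def2-TZVP estimates the barrier at ωB97M-V/def2-TZVP for a next step computed alike, 0.4 kcal/mol being the allowance: no fewer than eight of ten counted steps lay within the allowance. Left as it stands, this step's 15.1 kcal/mol at M06-2X/def2-TZVP lies 3.3 kcal/mol from its barrier at ωB97M-V/def2-TZVP; the sum comes to 12.1 kcal/mol with the median, 0.3 kcal/mol away: within the allowance. This step belongs to the 145 steps counted.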